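`CC(=O)/[CH:9]=[N+:6](/C)[O-:2].C/[CH:4]=[CH:5]/CC#N`

The bonds to make run from C9 and O2 of `CC(=O)/[CH:9]=[N+:6](/C)[O-:2]` to the two alkene carbons of `C/[CH:4]=[CH:5]/CC#N`, C4 and C5. Nothing has to break outright: C9-N6 drops to a single bond, C4-C5 drops to a single bond, and a ring of five atoms closes through O2, N6, C9 and the two alkene carbons. C9 carries the acetyl group, N6 a methyl group, C4 a methyl group and C5 the cyanomethyl group. The two alkene carbons are therefore different, and anyone planning this ring has a choice of pairings to worry about. In one pairing C9-C4 and O2-C5 form, as in `CC(=O)/[CH:9]=[N+:6](/C)[O-:2].C/[CH:4]=[CH:5]/CC#N>>CC(=O)[C@H:9]1[N:6](C)[O:2][C@@H:5](CC#N)[C@@H:4]1C`. In the other C9-C5 and O2-C4 form, as in `CC(=O)/[CH:9]=[N+:6](/C)[O-:2].C/[CH:4]=[CH:5]/CC#N>>CC(=O)[C@H:9]1[N:6](C)[O:2][C@@H:4](C)[C@@H:5]1CC#N`.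

Each pairing also comes in two shapes: endo when the methyl group on the alkene points to the side of the dipole's middle atom, exo when it points away. All four transition states have the acetyl group s-trans, its oxygen on the side of its bond to C9 away from the double bond C9-N6. The paths are named by these choices: "at carbon" means the methyl-bearing C4 bonds to C9, "at oxygen" means it bonds to O2. That is four paths and four products to keep apart on the drawing.

Two questions come up. How long are the new bonds at each transition state, and how far have they come? How high is each barrier, counted from the same starting molecules?

For the progress of the bonds, by bond order is meant the Wiberg bond order in the IAO basis, at B3LYP-D3(BJ)/def2-SVP.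

Start with the pairing that joins C4 to C9, in its endo form. The optimised structure has C9-C4 at 2.16 Å and O2-C5 at 2.11 Å at the transition state of the endo methyl-bearing carbon at carbon path, with a synchronicity of 0.95 at the transition state of the endo methyl-bearing carbon at carbon path. On average the two forming bonds stand at 39% of their change in bond order at the transition state of the endo methyl-bearing carbon at carbon path. How far toward the ring has it got? The transition state of the endo methyl-bearing carbon at carbon path is early.

Now swap the ends of the alkene and take the exo form, where C9-C5 and O2-C4 form. Here the computed geometry has C9-C5 at 2.19 Å and O2-C4 at 2.01 Å at the transition state of the exo methyl-bearing carbon at oxygen path, and with it a synchronicity of 0.98 at the transition state of the exo methyl-bearing carbon at oxygen path. On average the two forming bonds stand at 42% of their change in bond order at the transition state of the exo methyl-bearing carbon at oxygen path. Which of the two new bonds has come further? O2-C4 and C9-C5 are about equally far along at the transition state of the exo methyl-bearing carbon at oxygen path. As for the position on the path, the transition state of the exo methyl-bearing carbon at oxygen path is central.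

Back to the pairing of C9-C4 and O2-C5, this time in the exo form. The geometry here comes with C9-C4 at 2.19 Å and O2-C5 at 2.03 Å at the transition state of the exo methyl-bearing carbon at carbon path and a synchronicity of 0.99 at the transition state of the exo methyl-bearing carbon at carbon path. On average the two forming bonds stand at 42% of their change in bond order at the transition state of the exo methyl-bearing carbon at carbon path. And the balance between the two new bonds? C9-C4 and O2-C5 are about equally far along at the transition state of the exo methyl-bearing carbon at carbon path, and the transition state of the exo methyl-bearing carbon at carbon path is central.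

That leaves the endo form of the pairing with C9-C5 and O2-C4. In this geometry the calculation finds C9-C5 at 2.25 Å and O2-C4 at 2.04 Å at the transition state of the endo methyl-bearing carbon at oxygen path, with a synchronicity of 0.95 at the transition state of the endo methyl-bearing carbon at oxygen path. On average the two forming bonds stand at 39% of their change in bond order at the transition state of the endo methyl-bearing carbon at oxygen path. On the balance between the new bonds, at the transition state of the endo methyl-bearing carbon at oxygen path, O2-C4 and C9-C5 are about equally far along. The transition state of the endo methyl-bearing carbon at oxygen path is early.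

Now to the energies: here the level is ωB97M-V/def2-TZVP//B3LYP-D3(BJ)/def2-SVP in the gas phase, energies are told in electronic energy and a barrier is measured from the separated molecules, save where something else is named. Across the four paths, in rising order of the barrier in electronic energy above the separated molecules at ωB97M-V/def2-TZVP//B3LYP-D3(BJ)/def2-SVP in the gas phase: the exo methyl-bearing carbon at oxygen path, 13.4 kcal/mol; the endo methyl-bearing carbon at carbon path, 15.1 kcal/mol, and the exo methyl-bearing carbon at carbon path, 15.5 kcal/mol, and the endo methyl-bearing carbon at oxygen path, 15.8 kcal/mol, about the same.

The verdict: the exo methyl-bearing carbon at oxygen path is favoured over the endo methyl-bearing carbon at carbon path, of the paths computed. Between these two, the barrier in electronic energy above the separated molecules at ωB97M-V/def2-TZVP//B3LYP-D3(BJ)/def2-SVP in the gas phase of the endo methyl-bearing carbon at carbon path lies 1.7 kcal/mol above that of the exo methyl-bearing carbon at oxygen path. Between the two exo paths, the barrier in electronic energy above the separated molecules at ωB97M-V/def2-TZVP//B3LYP-D3(BJ)/def2-SVP in the gas phase of the exo methyl-bearing carbon at carbon path lies 2.1 kcal/mol above that of the exo methyl-bearing carbon at oxygen path. Between the two forms of the pairing that joins C4 to O2, the barrier in electronic energy above the separated molecules at ωB97M-V/def2-TZVP//B3LYP-D3(BJ)/def2-SVP in the gas phase of the endo methyl-bearing carbon at oxygen path lies 2.4 kcal/mol above that of the exo methyl-bearing carbon at oxygen path.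

And the four rings themselves, `CC(=O)[C@@H]1[C@@H](C)[C@H](CC#N)ON1C`, `CC(=O)[C@@H]1[C@@H](CC#N)[C@H](C)ON1C`, `CC(=O)[C@@H]1[C@H](C)[C@@H](CC#N)ON1C` and `CC(=O)[C@@H]1[C@H](CC#N)[C@@H](C)ON1C`: what reaction energy does each path come to? In rising order of the reaction energy in electronic energy between the separate, relaxed molecules of the two sides at ωB97M-V/def2-TZVP//B3LYP-D3(BJ)/def2-SVP in the gas phase: the exo methyl-bearing carbon at oxygen path, -35.4 kcal/mol; the endo methyl-bearing carbon at carbon path, -33.8 kcal/mol; the exo methyl-bearing carbon at carbon path, -32.6 kcal/mol, and the endo methyl-bearing carbon at oxygen path, -32.4 kcal/mol, about the same.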